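`C/[CH:9]=[N+:6](/C)[O-:4].C[C:5]([N+](=O)[O-])=[CH2:2]`

Five atoms carry all the change in this step: C9, N6 and O4 of `C/[CH:9]=[N+:6](/C)[O-:4]`, and C5 and C2 of `C[C:5]([N+](=O)[O-])=[CH2:2]`. At the saddle point they make up a ring of five atoms, in the exo arrangement. Two bonds form. C9-C2 is a new bond between the carbon end of the three-atom unit and the methylene end of the alkene. O4-C5 is a new bond from the oxygen to the carbon that holds the methyl and the nitro group. C9-N6 drops to a single bond, and C2-C5 drops to a single bond as well. The outcome is `C[C@H]1C[C@@](C)([N+](=O)[O-])ON1C`, with both formal charges of the three-atom unit gone.

Anyone planning this reaction asks how high the barrier is. For one saddle point, how many correct answers does that question have, and how do they differ? A convention has to come before any value: what follows is electronic energy at ωB97M-V/def2-TZVP on geometries from B3LYP-D3(BJ)/def2-SVP in the gas phase wherever nothing else is named, with each barrier counted from the separated molecules.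

With that settled, the climb to the saddle point comes out as a barrier in electronic energy above the separated molecules at ωB97M-V/def2-TZVP//B3LYP-D3(BJ)/def2-SVP in the gas phase that comes to 11.7 kcal/mol. That is the bare electronic value, and the other kinds of energy build on it. On the first correction, going from electronic energy to electronic energy with zero-point energy at B3LYP-D3(BJ)/def2-SVP in the gas phase raises the barrier, counted from the separated molecules, by 1.8 kcal/mol. With that term included, the calculation arrives at a barrier in electronic energy with zero-point energy above the separated molecules at ωB97M-V/def2-TZVP//B3LYP-D3(BJ)/def2-SVP in the gas phase that comes to 13.5 kcal/mol. As for enthalpy, going from electronic energy to enthalpy at B3LYP-D3(BJ)/def2-SVP in the gas phase moves the barrier, counted from the separated molecules, by 1.0 kcal/mol, which counts as about the same. The enthalpy version is a barrier in enthalpy above the separated molecules at ωB97M-V/def2-TZVP//B3LYP-D3(BJ)/def2-SVP in the gas phase that comes to 12.7 kcal/mol. Free energy is the next kind: going from electronic energy to free energy (harmonic, 1 atm) at B3LYP-D3(BJ)/def2-SVP in the gas phase raises the barrier, counted from the separated molecules, by 15.6 kcal/mol. The result is a barrier in free energy (harmonic, 1 atm) above the separated molecules at ωB97M-V/def2-TZVP//B3LYP-D3(BJ)/def2-SVP in the gas phase that comes to 27.3 kcal/mol. Treating the low modes in the other way leaves a barrier in free energy (low modes after Grimme, 1 atm) above the separated molecules at ωB97M-V/def2-TZVP//B3LYP-D3(BJ)/def2-SVP in the gas phase that comes to 27.3 kcal/mol.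

The standard state of a free energy for dissolved species is the agreed reference concentration of one mole per litre assigned to every species, in place of the reference pressure used for gases. In that state, going from electronic energy to free energy (low modes after Grimme, 1 M) at B3LYP-D3(BJ)/def2-SVP in the gas phase raises the barrier, counted from the separated molecules, by 13.7 kcal/mol. The value to quote is then a barrier in free energy (low modes after Grimme, 1 M) above the separated molecules at ωB97M-V/def2-TZVP//B3LYP-D3(BJ)/def2-SVP in the gas phase that comes to 25.4 kcal/mol.

What do other levels make of the same geometries? Side by side, the barrier in electronic energy above the separated molecules in the gas phase, always with the saddle point and the minima on both sides as optimised at B3LYP-D3(BJ)/def2-SVP, comes to 4.2 kcal/mol at B3LYP-D3(BJ)/def2-SVP, 13.3 kcal/mol at B3LYP/6-31G(d), 11.0 kcal/mol at B3LYP-D3(BJ)/def2-TZVP, 13.4 kcal/mol at ωB97X-D/def2-TZVP and 11.7 kcal/mol at ωB97M-V/def2-TZVP. Against the level of the geometry itself, going from B3LYP-D3(BJ)/def2-SVP to B3LYP/6-31G(d)//B3LYP-D3(BJ)/def2-SVP, in electronic energy in the gas phase, raises the barrier, counted from the separated molecules, by 9.1 kcal/mol. Next, going from B3LYP-D3(BJ)/def2-SVP to B3LYP-D3(BJ)/def2-TZVP//B3LYP-D3(BJ)/def2-SVP, in electronic energy in the gas phase, raises the barrier, counted from the separated molecules, by 6.8 kcal/mol. Finally among the levels, going from B3LYP-D3(BJ)/def2-SVP to ωB97X-D/def2-TZVP//B3LYP-D3(BJ)/def2-SVP, in electronic energy in the gas phase, raises the barrier, counted from the separated molecules, by 9.2 kcal/mol.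

The surroundings are the last thing to vary. For toluene, going from the gas phase to a conductor-like polarizable continuum model of toluene at B3LYP-D3(BJ)/def2-SVP, in electronic energy, raises the barrier, counted from the separated molecules, by 1.1 kcal/mol, while going from the gas phase to the SMD (solvation model based on density) continuum model of toluene at B3LYP-D3(BJ)/def2-SVP, in electronic energy, raises the barrier, counted from the separated molecules, by 1.4 kcal/mol. For acetonitrile, going from the gas phase to a conductor-like polarizable continuum model of acetonitrile at B3LYP-D3(BJ)/def2-SVP, in electronic energy, raises the barrier, counted from the separated molecules, by 1.6 kcal/mol, and going from the gas phase to the SMD (solvation model based on density) continuum model of acetonitrile at B3LYP-D3(BJ)/def2-SVP, in electronic energy, moves the barrier, counted from the separated molecules, by 0.8 kcal/mol, which counts as about the same.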